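Which bonds change in `C[C:8]1=[C:1](C)[C@H:9](c2ccco2)[C:7]1=O>>C[C:8](/[C:1](C)=[CH:9]/c1ccco1)=[C:7]=O`, and how far is the barrier of this step corrected? The step drawn here, read from left to right, is an electrocyclic ring opening of a cyclobutenone to a vinylketene.

C7-C9 breaks, C7-C8 rises to a double bond, C1-C9 rises to a double bond, and C8-C1 drops to a single bond. One bond breaks, and no bond forms between atoms that were unconnected in the reactant.

The reactant is a four-membered carbocycle of C1, C8, C7 and C9, and the four bonds of this ring are the four bonds that change. C7 is the carbonyl carbon of a cyclic ketone: it carries a double bond to oxygen outside the ring and single bonds to C8 and C9. C8 and C1 share the double bond of the ring, and each of them bears a methyl group. C1 is also joined to C9 by a single bond. C9 is the saturated ring atom and the stereocentre of the molecule. It bears one hydrogen and a furan ring, attached through the furan carbon next to the furan oxygen. The two methyl groups, the hydrogen and the furan ring stay on their atoms, and the carbon-oxygen bond at C7 is drawn double on both sides.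

The product is an open chain with two new double bonds. C7 now bears only the oxygen and C8, which makes up the ketene unit. C8 keeps its methyl group and its link to C1, C1 keeps its methyl group, and C9 bears its hydrogen and the furan ring at the far end of the chain.

Both barriers count from the minimum at the reactant end of the path, at B3LYP-D3(BJ)/def2-SVP in the gas phase, with geometries and harmonic frequencies of that level; in this class one molecule passes through the saddle point. Zero-point energy is what a molecule's vibrations keep at absolute zero; a barrier takes in its change from starting point to saddle point. The barrier goes from 21.2 kcal/mol in electronic energy to 19.6 kcal/mol with zero-point energy: by -1.6 kcal/mol. 96 reactions counted for the class: a median correction of -1.6 kcal/mol, four in five between -1.8 kcal/mol and -1.4 kcal/mol. A margin of 0.2 kcal/mol around the electronic barrier less 1.6 kcal/mol took in at least four in five of these reactions: keep it for a further reaction. For this reaction the median correction gives 19.6 kcal/mol, the computed barrier 19.6 kcal/mol: a gap of 0.0 kcal/mol, inside the margin.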